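Six atoms make up the ring of the saddle point in which the bonds change, and the reaction as drawn names them: `FC(F)(F)/[CH:8]=[CH:7]/[CH:3]=[CH2:2].C/[CH:9]=[CH:1]/C=O>>C[C@H:9]1[CH2:2][CH:3]=[CH:7][C@@H:8](C(F)(F)F)[C@@H:1]1C=O`. Around that ring run C2, C3, C7, C8, C1 and C9. The step drawn here, read from left to right, is a Diels-Alder reaction.

Which bonds are at stake? C2-C9 forms, and C8-C1 forms. C3-C7 rises to a double bond. C2-C3 drops to a single bond, C7-C8 drops to a single bond and C9-C1 drops to a single bond. The trifluoromethyl group stands on C8, the formyl group on C1 and a methyl group on C9.

Where do the structures of this step come from? The saddle point, exo and with the formyl group s-cis to the C9-C1 double bond, and the minima on both sides were optimised at B3LYP-D3(BJ)/def2-SVP. Every other level in this text is a single point on those geometries. That leaves two open questions: how high is the barrier at the level of the geometry, and how far does the number differ from one level to another?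

Unless the sentence names something else, read every energy as electronic energy at B3LYP-D3(BJ)/def2-SVP in the gas phase and every barrier as measured from the separated molecules. For the step drawn above, the saddle point carries a 12.0 kcal/mol barrier in electronic energy above the separated molecules at B3LYP-D3(BJ)/def2-SVP in the gas phase.

What do the other levels give on those structures? Removing the dispersion term leaves the basis set in place, and that single point carries a 23.3 kcal/mol barrier in electronic energy above the separated molecules at B3LYP/def2-SVP//B3LYP-D3(BJ)/def2-SVP in the gas phase. With the dispersion term back, one other basis set gives an 11.7 kcal/mol barrier in electronic energy above the separated molecules at B3LYP-D3(BJ)/6-31G(d)//B3LYP-D3(BJ)/def2-SVP in the gas phase, and a second gives a 17.6 kcal/mol barrier in electronic energy above the separated molecules at B3LYP-D3(BJ)/def2-TZVP//B3LYP-D3(BJ)/def2-SVP in the gas phase. Two levels built on other functionals remain. One of them carries a 14.6 kcal/mol barrier in electronic energy above the separated molecules at PBE0-D3(BJ)/def2-TZVP//B3LYP-D3(BJ)/def2-SVP in the gas phase. The remaining one carries a 19.0 kcal/mol barrier in electronic energy above the separated molecules at ωB97X-D/6-311+G(d,p)//B3LYP-D3(BJ)/def2-SVP in the gas phase.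

What is the energy of the whole step, from the separate molecules to the product? The level of the geometry and the one with the dispersion term removed give a -41.4 kcal/mol reaction energy in electronic energy between the separate, relaxed molecules of the two sides at B3LYP-D3(BJ)/def2-SVP in the gas phase and a -31.3 kcal/mol reaction energy in electronic energy between the separate, relaxed molecules of the two sides at B3LYP/def2-SVP//B3LYP-D3(BJ)/def2-SVP in the gas phase. The two other basis sets give a -40.8 kcal/mol reaction energy in electronic energy between the separate, relaxed molecules of the two sides at B3LYP-D3(BJ)/6-31G(d)//B3LYP-D3(BJ)/def2-SVP in the gas phase and a -31.8 kcal/mol reaction energy in electronic energy between the separate, relaxed molecules of the two sides at B3LYP-D3(BJ)/def2-TZVP//B3LYP-D3(BJ)/def2-SVP in the gas phase. The two levels built on other functionals give a -43.4 kcal/mol reaction energy in electronic energy between the separate, relaxed molecules of the two sides at PBE0-D3(BJ)/def2-TZVP//B3LYP-D3(BJ)/def2-SVP in the gas phase and a -43.0 kcal/mol reaction energy in electronic energy between the separate, relaxed molecules of the two sides at ωB97X-D/6-311+G(d,p)//B3LYP-D3(BJ)/def2-SVP in the gas phase.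

How large is each shift in the barrier, level by level? The dispersion term comes up for this saddle point in its own right: at B3LYP-D3(BJ)/def2-SVP, in electronic energy, the D3(BJ) dispersion term lowers the barrier, counted from the separated molecules, by 11.3 kcal/mol. On the basis sets, set against B3LYP-D3(BJ)/def2-SVP, B3LYP-D3(BJ)/6-31G(d)//B3LYP-D3(BJ)/def2-SVP moves the barrier, counted from the separated molecules, by 0.3 kcal/mol: the two values count as about the same; both barriers are in electronic energy in the gas phase. With the other basis set, set against B3LYP-D3(BJ)/def2-SVP, B3LYP-D3(BJ)/def2-TZVP//B3LYP-D3(BJ)/def2-SVP raises the barrier, counted from the separated molecules, by 5.6 kcal/mol; both barriers are in electronic energy in the gas phase. On the next level, set against B3LYP-D3(BJ)/def2-SVP, PBE0-D3(BJ)/def2-TZVP//B3LYP-D3(BJ)/def2-SVP raises the barrier, counted from the separated molecules, by 2.6 kcal/mol; both barriers are in electronic energy in the gas phase. And on the remaining level, set against B3LYP-D3(BJ)/def2-SVP, ωB97X-D/6-311+G(d,p)//B3LYP-D3(BJ)/def2-SVP raises the barrier, counted from the separated molecules, by 7.0 kcal/mol; both barriers are in electronic energy in the gas phase.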